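`C[C:4](C)=[N+:6]=[N-:7].CC(C)N(C)[C:1]#[N:9]`

I start with the ring of five atoms in which the bonds change: C4, N6, N7, N9 and C1. I write the step down before anything else: `C[C:4](C)=[N+:6]=[N-:7].CC(C)N(C)[C:1]#[N:9]>>CC(C)N(C)[C:1]1=[N:9][N:7]=[N:6][C:4]1(C)C`. C4 carries two methyl groups and is the carbon end of the diazo unit. N7 is the other end, with the negative formal charge, and N6 in the middle has the positive one. C1 and N9 are the cyano group, and C1 also bears the amino nitrogen with its methyl and isopropyl groups. I read the changes off the drawing. C4-C1 forms. N7-N9 forms. C4-N6 drops to a single bond. C1-N9 drops to a double bond. The step drawn here, read from left to right, is a 1,3-dipolar cycloaddition of a diazo compound to a cyano group.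

Three things are open. How high is the saddle point? From which zero do I count it? Does the number stay put when the level changes? I fix the convention now: unless something else is named, barriers are counted from the separated molecules and given in electronic energy, in the gas phase, at ωB97M-V/def2-TZVP//B3LYP-D3(BJ)/def2-SVP. The climb comes out as a 21.3 kcal/mol barrier above the separated molecules, in electronic energy at ωB97M-V/def2-TZVP//B3LYP-D3(BJ)/def2-SVP in the gas phase.

Now the zero. Two partners also meet in a complex on the way in. That minimum is a starting point of its own. It gives the saddle point a 26.9 kcal/mol barrier above the complex of the two partners, in electronic energy at ωB97M-V/def2-TZVP//B3LYP-D3(BJ)/def2-SVP in the gas phase. How far apart do the two zeros lie at the level of the geometries? Counted from the complex of the two partners the barrier in electronic energy at B3LYP-D3(BJ)/def2-SVP in the gas phase is 7.5 kcal/mol higher than counted from the separated molecules. The depth of the complex is no sharp number here: in a double-zeta basis close partners borrow each other's basis functions, and that lowers both the complex and the transition state by a few kcal/mol against the separated molecules.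

I turn to the level. I keep every structure fixed and change the energy calculation alone. With the saddle point and the minima on both sides kept as optimised at B3LYP-D3(BJ)/def2-SVP, the barrier in electronic energy above the separated molecules in the gas phase comes to 18.4 kcal/mol at B3LYP-D3(BJ)/def2-SVP, 18.1 kcal/mol at PBE0-D3(BJ)/def2-SVP, 24.1 kcal/mol at ωB97X-D/def2-TZVP and 21.3 kcal/mol at ωB97M-V/def2-TZVP. I hold two of these against the geometry's own level. From B3LYP-D3(BJ)/def2-SVP to PBE0-D3(BJ)/def2-SVP//B3LYP-D3(BJ)/def2-SVP the barrier, counted from the separated molecules, moves by 0.3 kcal/mol: the two values count as about the same; both barriers are in electronic energy in the gas phase. Next, from B3LYP-D3(BJ)/def2-SVP to ωB97X-D/def2-TZVP//B3LYP-D3(BJ)/def2-SVP the barrier, counted from the separated molecules, rises by 5.7 kcal/mol; both barriers are in electronic energy in the gas phase.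

The last question is where the step leads. It leads to the five-membered ring of `CC(C)N(C)C1=NN=NC1(C)C`. The path has a reaction energy of -15.6 kcal/mol between the minima at the two ends of the path, in electronic energy at B3LYP-D3(BJ)/def2-SVP in the gas phase. It also has a reaction energy of -20.8 kcal/mol between the minima at the two ends of the path, in electronic energy at ωB97M-V/def2-TZVP//B3LYP-D3(BJ)/def2-SVP in the gas phase.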